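The ring of reacting atoms at the saddle point has six members, and the labels of `Cl[C:7]1=[CH:1]C[CH:2]=[CH:3]1.FC[CH:6]=[O:5]>>FC[C@@H:6]1[C@@H:2]2C[C@@H:1]([C:7](Cl)=[CH:3]2)[O:5]1` name them: C1, C7, C3, C2, C6 and O5. On the left stands a five-membered carbon ring, `Cl[C:7]1=[CH:1]C[CH:2]=[CH:3]1`, with chlorine on C7, double bonds at C7-C1 and C2-C3, and one methylene carbon between C1 and C2. Beside it stands the aldehyde `[O:5]=[CH:6]CF`, whose carbonyl carbon C6 carries a fluorine-bearing methylene group and whose oxygen is O5. Reading across the arrow, C2-C6 forms and C1-O5 forms. C3-C7 rises to a double bond, while C2-C3, C7-C1 and C6-O5 each drop to a single bond. The chlorine stays on C7 in the bicyclic product `FC[C@H:6]1[O:5][C@H:1]2C[C@@H:2]1[CH:3]=[C:7]2Cl`, where the methylene carbon now bridges C1 and C2. As drawn, from left to right, this step is a hetero-Diels-Alder reaction of a diene with a heterodienophile. The transition state has the exo shape.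

A barrier taken from a paper is always a barrier at some level, and anyone planning around this step needs to see what that means here. The saddle point and the minima on both sides were optimised at B3LYP-D3(BJ)/def2-SVP in the gas phase, and every other level here is a single point on those structures. What barrier does each level give? How far does each number stand from the one at the level of the optimisation?

One convention comes before any number: unless the sentence names something else, read every energy as electronic energy at B3LYP-D3(BJ)/def2-SVP in the gas phase and every barrier as measured from the separated molecules. The starting figure from the calculation is a barrier of 15.3 kcal/mol at B3LYP-D3(BJ)/def2-SVP in the gas phase, in electronic energy, above the separated molecules. The first single point gives a barrier of 22.0 kcal/mol at B3LYP/def2-SVP//B3LYP-D3(BJ)/def2-SVP in the gas phase, in electronic energy, above the separated molecules. Turning to the other method, the second single point yields a barrier of 18.9 kcal/mol at M06-2X/6-311+G(d,p)//B3LYP-D3(BJ)/def2-SVP in the gas phase, in electronic energy, above the separated molecules. The third single point, with that method and another basis set, comes out at a barrier of 20.4 kcal/mol at M06-2X/def2-TZVP//B3LYP-D3(BJ)/def2-SVP in the gas phase, in electronic energy, above the separated molecules.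

Next comes the balance between the two sides of the arrow, taken in the same order. The optimised structures carry a -13.4 kcal/mol reaction energy at B3LYP-D3(BJ)/def2-SVP in the gas phase, in electronic energy, between the separate, relaxed molecules of the two sides. The first single point has a -7.0 kcal/mol reaction energy at B3LYP/def2-SVP//B3LYP-D3(BJ)/def2-SVP in the gas phase, in electronic energy, between the separate, relaxed molecules of the two sides. The second shows a -14.7 kcal/mol reaction energy at M06-2X/6-311+G(d,p)//B3LYP-D3(BJ)/def2-SVP in the gas phase, in electronic energy, between the separate, relaxed molecules of the two sides. The third returns a -13.5 kcal/mol reaction energy at M06-2X/def2-TZVP//B3LYP-D3(BJ)/def2-SVP in the gas phase, in electronic energy, between the separate, relaxed molecules of the two sides.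

Back at the saddle point, the remaining question is the size and direction of each shift in the barrier. For the first single point, in electronic energy in the gas phase, the change from B3LYP-D3(BJ)/def2-SVP to B3LYP/def2-SVP//B3LYP-D3(BJ)/def2-SVP raises the barrier, counted from the separated molecules, by 6.7 kcal/mol. For the second, in electronic energy in the gas phase, the change from B3LYP-D3(BJ)/def2-SVP to M06-2X/6-311+G(d,p)//B3LYP-D3(BJ)/def2-SVP raises the barrier, counted from the separated molecules, by 3.6 kcal/mol. For the third, in electronic energy in the gas phase, the change from B3LYP-D3(BJ)/def2-SVP to M06-2X/def2-TZVP//B3LYP-D3(BJ)/def2-SVP raises the barrier, counted from the separated molecules, by 5.1 kcal/mol.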